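The forecaster had the drawn structures, the list of bonds that change, the level of theory and the medium, and no number from any calculation. The reactant is `C[N:1](C)[C:8](=[O:2])[CH:5]1[N:3](O)[CH2:9]1`: a three-membered ring of C5, N3 and C9, with a hydroxy group on N3 and a dimethylamide group hanging from C5 through the carbonyl carbon C8. The products are `C[N:1](C)[CH:5]=[C:8]=[O:2]` and `O[N:3]=[CH2:9]`. Setting the two sides next to each other, C5-C9 breaks and C5-N3 breaks, which leaves N3 and C9 as a molecule of their own. On the other side of C5, N1-C8 breaks and C5-N1 forms, so the dimethylamino group stands on C5 in the product and C8 is the middle carbon of a ketene.

The forecaster reasoned that a C5 stripped of both ring bonds would be left divalent, and that the shift of the amino group onto C5 would avoid this. It reasoned that four bond changes in a single step should demand a badly distorted geometry, and it expected the barrier to be large on that ground. For the ring bonds the forecaster thought that both should be stretched at the saddle point, though unequally. It argued that C5-N3 is the more polar of the two, and that the hydroxy group on N3 would help the developing double bond. From this it guessed that the carbon-nitrogen bond would be stretched less than the carbon-carbon bond. The forecaster assumed that the amino group would already be held by C5 with the ring largely open, so it expected a transition state close to the products in character.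

Now the geometry. The calculation gives, for the four forming and breaking bonds, C5-N1 at 1.97 Å and N1-C8 at 1.47 Å and C5-C9 at 2.15 Å and C5-N3 at 2.53 Å at the transition state. To say how much bonding stands behind these distances a convention is needed: charges are IAO charges and bond orders are Wiberg bond orders in the IAO basis, at B3LYP-D3(BJ)/def2-SVP on the data set's geometries. For the two ring bonds the calculation finds that the bond order of C5-N3 at the transition state, 0.16, is smaller than that of C5-C9, 0.30. For the migrating amino group it gives a bond order of 0.42 for C5-N1 at the transition state and a bond order of 0.83 for N1-C8. As shares of each bond's change, C5-N3 stands at 83% of its change in bond order, and C5-C9 stands at 69% of its change in bond order. On the amino side, C5-N1 stands at 42% of its change in bond order, and N1-C8 stands at 29% of its change in bond order. Between ring opening and amino shift, at the transition state, C5-C9 is further along than C5-N1, and at the transition state, N1-C8 is less advanced than C5-N3. Over all four, on average the four forming and breaking bonds stand at 56% of their change in bond order at the transition state, and the calculation gives a synchronicity of 0.76 at the transition state.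

Next the energies, with their convention stated once: barriers are counted from the reactant as the data set optimised it on its own; unless something else is named they are given in electronic energy, in the gas phase, at B3LYP-D3/TZVP. The energies are the RGD1 data set's own, at B3LYP-D3/TZVP; the set assigned the saddle point to this reaction with a trained classifier and reports no path followed from it at a DFT level; bond orders and charges are ours, at B3LYP-D3(BJ)/def2-SVP on the data set's geometries. For the fragmentation the calculation gives a barrier of 68.3 kcal/mol in electronic energy at B3LYP-D3/TZVP in the gas phase (above the reactant as the data set optimised it on its own). Between the two sides it gives a reaction energy of 25.4 kcal/mol in electronic energy at B3LYP-D3/TZVP in the gas phase (between the molecules of the two sides, each as the data set optimised it on its own). For the way back, ketene and oxime recombining to the ring, it gives a reverse barrier of 42.9 kcal/mol in electronic energy at B3LYP-D3/TZVP in the gas phase (above the separate products, each as the data set optimised it on its own).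

That leaves the four guesses, one at a time. On the height of the climb: the blind forecast of 52.0 kcal/mol for the barrier in electronic energy at B3LYP-D3/TZVP in the gas phase (above the reactant as the data set optimised it on its own) came out 16.3 kcal/mol too low. On the carbon-carbon ring bond: the blind forecast of 2.15 Å for C5-C9 at the transition state came out exactly right, which counts as a hit. On the carbon-nitrogen ring bond: the forecast of 2.05 Å for C5-N3 came out 0.48 Å too short. On the character of the saddle point: the blind forecast that the transition state would be late does not hold: the saddle point is central.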